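We stand at the reactant end of the path and write the step on the board: `COC(=O)C[Se:1]C.C[C:4](=[O:3])[O:2][OH:9]>>COC(=O)C[Se@@:1](C)=[O:9].C[C:4]([OH:3])=[O:2]`.

The step drawn here, read from left to right, is an oxidation of a selenide to the selenoxide by a peracid.

On the left we have two molecules. In `COC(=O)C[Se:1]C`, Se1 carries a methyl group and a methylene carbon, and that carbon leads on to the methyl ester group. In `C[C:4](=[O:3])[O:2][OH:9]`, C4 carries a methyl group, a double bond to O3 and a single bond to O2; O2 is joined to O9, and O9 holds H9. On the right, `COC(=O)C[Se@@:1](C)=[O:9]` has O9 bonded to Se1, and in `C[C:4]([OH:3])=[O:2]` the former H9 is bonded to O3, with O2 doubly bonded to C4.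

Setting the two sides against each other, we count two bonds that form, Se1-O9 and H9-O3, and two that break, O9-H9 and O9-O2. At C4 the drawing swaps the roles of its two oxygens: C4-O3 drops to a single bond and O2-C4 rises to a double bond. So O9 passes from O2 to Se1, and H9 passes from O9 to O3. Two things stay open for us: where the transition state lies on this path, and in what order these bonds change.

Before any number, we fix our terms. The setting, unless another is named: electronic energy, B3LYP-D3(BJ)/def2-SVP, the gas phase; a barrier is measured from the complex of the two partners. The bond orders are of Wiberg's kind, in the IAO basis.

We keep our eyes on O9, on the bonds that Se1, O2 and H9 make to it, and on H9-O3. 25% into the stretch of the path in which the bonds change, the electronic energy at B3LYP-D3(BJ)/def2-SVP in the gas phase stands at 11.0 kcal/mol above the complex of the two partners; Se1-O9 is 2.37 Å long (bond order 0.32), H9-O3 is 1.74 Å long (0.11), O9-H9 is 1.00 Å long (0.75), O9-O2 is 1.71 Å long (0.63).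

Where does the transition state lie? 33% of the stretch of the path in which the bonds change lies before the transition state. And how far have the bond changes come there? Judged by how far the bond changes have come at the transition state, 23% on average (under 40% early, over 60% late), the transition state is early; the per cent of the stretch says where it lies on the way, which is another measure. The climb to that saddle point comes out as an 11.3 kcal/mol barrier at B3LYP-D3(BJ)/def2-SVP in the gas phase, in electronic energy, above the complex of the two partners. Beside it we place a 20.7 kcal/mol barrier at ωB97M-V/def2-TZVP//B3LYP-D3(BJ)/def2-SVP in the gas phase, in electronic energy, above the complex of the two partners.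

Which of the two new bonds has come further at the transition state? Se1-O9 is further along than H9-O3 at the transition state. And which of the two bonds that break? At the transition state, O9-H9 is less advanced than O9-O2.

Do the bonds change together or one after the other? Along the path Se1-O9 changes before H9-O3, and along the path O9-H9 lags behind O9-O2. As for H9, along the path H9-O3 and O9-H9 change together. The path runs in one stage.

We go back to the bonds at O9, and to H9-O3. 49% into the stretch of the path in which the bonds change, the electronic energy at B3LYP-D3(BJ)/def2-SVP in the gas phase stands at 10.2 kcal/mol above the complex of the two partners; Se1-O9 is 2.14 Å long (bond order 0.57), H9-O3 is 1.69 Å long (0.14), O9-H9 is 1.01 Å long (0.72), O9-O2 is 1.95 Å long (0.38). The point at 49% of that stretch is not the path's end: its energy stands 47.5 kcal/mol above the minimum at the product end of the path. The step as a whole carries a -37.3 kcal/mol reaction energy at B3LYP-D3(BJ)/def2-SVP in the gas phase, in electronic energy, between the minima at the two ends of the path.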